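Which bonds have to be made and broken in `CO[C:2](=[CH2:9])[C:1](OC)=[CH2:4].CC[CH:3]=[S:5]>>CC[C@@H:3]1[CH2:9][C:2](OC)=[C:1](OC)[CH2:4][S:5]1`? The step drawn here, read from left to right, is a hetero-Diels-Alder reaction of a diene with a thiocarbonyl compound. Two molecules stand on the left. The diene `[CH2:9]=[C:2](OC)[C:1](=[CH2:4])OC` has a chain of four carbons running C9, C2, C1, C4, with double bonds at C9-C2 and C1-C4 and a single bond at C2-C1. The thiocarbonyl compound `CC[CH:3]=[S:5]` is propanethial, with a double bond at C3-S5. One molecule stands on the right: `CC[C@@H:3]1[CH2:9][C:2](OC)=[C:1](OC)[CH2:4][S:5]1`, a six-membered ring of five carbons and one sulfur. Two bonds form. C9-C3 is a new single bond from one methylene end of the diene to the thiocarbonyl carbon, and C4-S5 is a new single bond from the other methylene end to sulfur. C9-C2 drops to a single bond, and so does C1-C4. C3-S5 drops to a single bond as well. C2-C1 rises to a double bond, the one double bond of the ring. No atom pair bonded on the left stands unbonded on the right. A methoxy group stands on C2 and another on C1, and in the product both sit on the ring's double bond. C3 bears an ethyl group and one hydrogen, and in the product it is a stereocentre, drawn in one configuration. C9 and C4 are methylene carbons on both sides, and S5 carries no substituent. A reaction energy here is the product side's energy less the reactant side's, taken between the separate, relaxed molecules of the two sides; everything here is at B3LYP-D3(BJ)/def2-SVP in the gas phase, the geometries and harmonic frequencies too; in this class two molecules become one. The correction of this step is +3.9 kcal/mol: its reaction energy is -32.0 kcal/mol in electronic energy and -28.1 kcal/mol with zero-point energy. The correction is a change in zero-point energy, the energy that every vibration keeps even at absolute zero: two molecules end as one, so free motion has turned into further vibrations, and the product side holds more zero-point energy. Over all 30,156 computed steps in which two molecules become one, whatever their class, none larger than 28 non-hydrogen atoms, the median of the corrections is +4.5 kcal/mol and four in five fall between +3.4 kcal/mol and +5.6 kcal/mol; so the rule by the count of molecules reads, for a step of no known class: its electronic reaction energy plus 4.5 kcal/mol, with 1.1 kcal/mol as the margin. That margin comes from the classes counted, most of them cycloadditions, and holds less often outside them. In this class by itself 160 steps are counted: a median correction of +3.9 kcal/mol, with four in five from +3.1 kcal/mol to +4.7 kcal/mol; this step lies inside that range. With the class known, add 3.9 kcal/mol to a further step's electronic reaction energy to get the one with zero-point energy, with a margin of 0.8 kcal/mol, that range's farthest reach from its median, which covers at least four in five of the counted steps; a margin here is on the correction alone, not on the reaction energy's own accuracy. For this step the count of molecules alone leads to -27.5 kcal/mol, the calculation to -28.1 kcal/mol: a gap of 0.6 kcal/mol, inside the count's margin of 1.1 kcal/mol. With the class's median, -32.0 kcal/mol plus 3.9 kcal/mol, the estimate for this step, -28.1 kcal/mol, meets the computed value to the tenth; here the class's rule comes nearer.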